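`CC[C:7]#[N+:1][CH2-:6].C/[CH:8]=[CH:5]\CC#N>>CC[C:7]1=[N:1][CH2:6][C@@H:8](C)[C@H:5]1CC#N`

`CC[C:7]#[N+:1][CH2-:6].C/[CH:8]=[CH:5]\C(F)(F)F>>CC[C:7]1=[N:1][CH2:6][C@H:8](C)[C@@H:5]1C(F)(F)F`

Taken from left to right as drawn, the one reaction is a 1,3-dipolar cycloaddition of a nitrile ylide to an alkene and so is the other.

The single change between the two structures is the group on C5: a cyanomethyl group in the cyanomethyl member, a trifluoromethyl group in the trifluoromethyl member. The left-hand side of each reaction holds two molecules. One is the nitrile ylide, the same in both members, with an ethyl group on C7, C7 bound to N1 and N1 bound to C6; N1 carries the positive formal charge and C6 the negative one. The other is an alkene with the double bond C5-C8 and a methyl group on C8. The right-hand side of each reaction holds one molecule, built on a five-membered ring. C7-C5 and C6-C8 are the two new bonds on that side, and C5-C8 drops to a single bond. The carbon-nitrogen triple bond of the ylide stands as a double bond in the ring, the formal charges are gone, and no bond is lost. The changed group sits on C5 on both sides, an atom whose bonds change: on the left-hand side a carbon of the alkene double bond, on the right-hand side a ring carbon bound to C7 and C8. The methylene carbon of the cyanomethyl group stands directly on C5, with the cyano group on that methylene carbon; the carbon bearing the three fluorines stands directly on C5 as well.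

A reaction energy is, for both members, the difference between the separate, relaxed molecules of the two sides, left-hand side subtracted from right-hand side; what is compared throughout is the reaction energy at B3LYP-D3(BJ)/def2-SVP in the gas phase; neither kind of energy has structures of its own: structures and harmonic frequencies are those of B3LYP-D3(BJ)/def2-SVP; a difference of 1.0 kcal/mol or less is too close to call; above that, the lower reaction energy is the more negative or less positive one; in the zero-point-corrected energy each molecule's electronic energy is raised by the zero-point energy of its harmonic vibrations.

The reaction energies in electronic energy are -71.8 kcal/mol (the cyanomethyl member) and -74.0 kcal/mol (the trifluoromethyl member): a difference of 2.2 kcal/mol, and the trifluoromethyl member lies lower.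

The cyanomethyl member has a reaction energy of -65.8 kcal/mol in the zero-point-corrected energy, the trifluoromethyl member one of -67.8 kcal/mol; the difference comes to 2.0 kcal/mol, and the lower value belongs to the trifluoromethyl member.

Run the trifluoromethyl member's reaction forwards and the cyanomethyl member's backwards, on paper: the energy of that exchange is the trifluoromethyl member's reaction energy less the cyanomethyl member's.

Between electronic energy and the zero-point-corrected energy the shifts in reaction energy are +6.0 kcal/mol for the cyanomethyl member, +6.2 kcal/mol for the trifluoromethyl member; that takes the difference from -2.2 kcal/mol to -2.0 kcal/mol: a change of 0.2 kcal/mol.

In this class, where 149 pairs of 176 reactions are counted, the median shift of a reaction energy is 6.2 kcal/mol in size, the median change of a difference 0.2 kcal/mol; eight in ten differences change by 0.5 kcal/mol or less; ranking is possible in electronic energy for 115 pairs: in the zero-point-corrected energy the ranking comes out the same in 112, opposite in none, too close to call in 3; this pair is part of that count.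

For a pair of the class that was not counted, the difference in the zero-point-corrected energy can be put equal to the one in electronic energy, a rule that is off by 0.5 kcal/mol or less eight times out of ten; of the 115 ranked pairs the ranking survives in 112; for a single reaction energy the median shift is 6.2 kcal/mol, two times the difference's 0.2 kcal/mol or more; what is measured is the change of the kind of energy, not the error of the harmonic treatment.

This pair: a change of 0.2 kcal/mol in the difference, within the 0.5 kcal/mol that covers eight pairs in ten; and the trifluoromethyl member keeps the lower reaction energy from electronic energy to the zero-point-corrected energy.

How often such an estimate holds was counted on some computed cases of the class; for further cases it may hold less often.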